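What can be trusted before any energy is known? Only the drawing. In `[CH2:2]=[CH:8][CH2:3][C@:1](C)([CH:5]=[CH2:4])NC(=O)OC` and `[CH2:2]=[CH:8][CH2:3][C@:1](C)([CH:5]=[CH2:4])C1OCCO1`, C1 is a quaternary carbon that carries a methyl group, the allyl arm through C3, the vinyl arm through C5, and one further group. That further group is all that differs. In the methoxycarbonylamino member it reaches C1 through nitrogen, and in the other member through a ring carbon with oxygen on both sides. Which bonds change? C3-C1 breaks and C2-C4 forms, while C1-C5 and C8-C3 rise to double bonds and C2-C8 and C5-C4 drop to single bonds. The varied group therefore stands directly on an atom that loses a bond, and the six reacting atoms form a boat-shaped ring at the transition state.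

What should a group on C1 do to the barrier? The forecaster reasoned that a nitrogen lone pair could donate into C1 and steady the transition state. It argued that the ring carbon of the other member had no such lone pair to offer and that its oxygens would withdraw. The forecaster concluded that the methoxycarbonylamino member would have the lower barrier, and it guessed the size of the gap as well.

What follows is electronic energy at ωB97M-V/def2-TZVP on geometries from B3LYP-D3(BJ)/def2-SVP in the gas phase wherever nothing else is named, with each barrier counted from the reactant at its lowest located minimum. The blind forecast that the methoxycarbonylamino member would have the lower barrier holds: the barrier in electronic energy above the reactant at its lowest located minimum at ωB97M-V/def2-TZVP//B3LYP-D3(BJ)/def2-SVP in the gas phase for the methoxycarbonylamino member, 45.7 kcal/mol, is lower than that for the 1,3-dioxolan-2-yl member, 48.9 kcal/mol. How wide is the gap? The barrier in electronic energy above the reactant at its lowest located minimum at ωB97M-V/def2-TZVP//B3LYP-D3(BJ)/def2-SVP in the gas phase of the 1,3-dioxolan-2-yl member lies 3.2 kcal/mol above that of the methoxycarbonylamino member. Concerning that width, the blind forecast of 3.0 kcal/mol for the gap by which the methoxycarbonylamino member would lie below the other, both barriers taken in electronic energy above the reactant at its lowest located minimum at ωB97M-V/def2-TZVP//B3LYP-D3(BJ)/def2-SVP in the gas phase, came out 0.2 kcal/mol too small, which counts as a hit.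

An energy gap alone leaves the structures unexamined, and judging them needs a scale: the charges are IAO charges and the bond orders are of Wiberg's kind, in the IAO basis, at B3LYP-D3(BJ)/def2-SVP. The group stands on C1. The bond to ask about next is C3-C1, set beside C2-C4. At the transition state of the methoxycarbonylamino member, C2-C4 is less advanced than C3-C1. At the transition state of the 1,3-dioxolan-2-yl member, C3-C1 is further along than C2-C4. How evenly do the bonds change? The synchronicity at the transition state of the methoxycarbonylamino member, 0.66, is smaller than that at the transition state of the 1,3-dioxolan-2-yl member, 0.76. The two members are about the same in the mean share of their change in bond order that the two forming and breaking bonds have made, the charge on C2 and the charge on C3, all at the transition state. Where on the path does the saddle point stand? The transition state is central in both members.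

What charge sits on C1 itself? The charge on C1 at the transition state of the 1,3-dioxolan-2-yl member, 0.00 e, is more negative than that at the transition state of the methoxycarbonylamino member, 0.13 e. And at C4, where the new bond forms? The charge on C4 at the transition state of the methoxycarbonylamino member, -0.29 e, is more negative than that at the transition state of the 1,3-dioxolan-2-yl member, -0.26 e.

Where does the step end? The reaction energy in electronic energy between the separate, relaxed molecules of the two sides at ωB97M-V/def2-TZVP//B3LYP-D3(BJ)/def2-SVP in the gas phase for the 1,3-dioxolan-2-yl member, 1.1 kcal/mol, is higher than that for the methoxycarbonylamino member, -3.6 kcal/mol. One check remains: how do the two barriers stand at the level that supplied the geometries? The barrier in electronic energy above the reactant at its lowest located minimum at B3LYP-D3(BJ)/def2-SVP in the gas phase for the 1,3-dioxolan-2-yl member, 40.1 kcal/mol, is higher than that for the methoxycarbonylamino member, 36.2 kcal/mol.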